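Which bonds have to be made and broken in `O=[C:4]=[CH:8]Br.O=[C:7]=[CH:3]C(F)(F)F>>O=[C:4]1[C@@H:8](Br)[C:7](=O)[C@H:3]1C(F)(F)F`, and how high is the barrier?

Two bonds have to be made: C8-C7 forms and C4-C3 forms. No bond breaks outright. The other two changes happen within existing bonds: C8-C4 drops to a single bond and C3-C7 drops to a single bond.

Look at what each reactant brings. In `O=[C:4]=[CH:8]Br`, C4 is the middle carbon of a chain of three atoms joined by two double bonds, with oxygen on one side and C8 on the other. C8 carries a hydrogen and the bromine. In `O=[C:7]=[CH:3]C(F)(F)F` the arrangement is the same: C7 is the middle carbon, double-bonded to oxygen and to C3, and C3 carries a hydrogen and the trifluoromethyl group.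

Now read the pairing off the labels. Each new bond joins the middle carbon of one reactant to the outer carbon of the other: C8, the outer carbon of the bromine compound, is joined to C7, and C3, the outer carbon of the trifluoromethyl compound, is joined to C4.

Walk round the product as drawn: C4, C8, C7, C3, and back to C4. That is a four-membered ring of carbon atoms. C4 and C7 bear the oxygens and are not bonded to each other, and the same goes for C8 and C3. Both carbon-oxygen double bonds are drawn double on each side of the arrow, and the bromine, the trifluoromethyl group and both hydrogens stay on the carbons that carried them. Every atom of the two reactants ends up in the product, and no formal charge is drawn on either side. C8 and C3 each end with four single bonds, and the product is drawn with a defined configuration at both.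

Each number in a solvent rests on single points at the gas-phase geometries, in electronic energy at B3LYP-D3(BJ)/def2-SVP, and is set against the gas phase; the barrier is counted from the complex of the two partners; up to 0.5 kcal/mol counts as about the same. For this step the calculation finds a barrier of 17.8 kcal/mol in the gas phase. With the conductor-like model, acetonitrile lowers the barrier by 6.9 kcal/mol; toluene lowers it by 3.6 kcal/mol. With SMD, acetonitrile lowers the barrier by 7.1 kcal/mol; toluene lowers it by 3.3 kcal/mol. The conductor-like model and SMD lie within 0.5 kcal/mol of each other in the barrier, for each solvent. The charges are IAO charges. The labelled atoms are C4, C8, C7 and C3, the carbons of the product's ring as drawn: C8-C7 forms, C4-C3 forms, C8-C4 drops to a single bond and C3-C7 drops to a single bond. The labelled atoms bear 0.19 e less charge, whatever its sign, at the transition state than at the reactant end of the path. Of every 100 steps computed alike whose labelled atoms bear over 0.10 e less charge, signs aside, at the transition state, acetonitrile in the conductor-like model lowers the barrier in 31, leaves it about the same in 36 and raises it in 33: this step is one of the 31 with the lower barrier; in SMD acetonitrile lowers this step's barrier.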